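The bonds to be made and broken can be read from the reaction `CO[B:6](OC)[C@@H:3]1[CH:5]=[CH:8][CH:2]=[C:7]1CC#N>>CO[B:6](OC)[C:7]1(CC#N)[CH:3]=[CH:5][CH:8]=[CH:2]1`: B6-C7 forms and B6-C3 breaks. The step drawn here, read from left to right, is a [1,5]-sigmatropic shift of a boryl group around a cyclopentadiene ring. The reactant is a cyclopentadiene whose five-membered ring runs through C3, C5, C8, C2 and C7. Its double bonds are C8-C5 and C7-C2, joined through the single bond C2-C8, and C3 is the one saturated ring carbon. C3 carries a hydrogen and the boron atom B6, and it is a stereocentre as drawn. B6 also bears two methoxy groups. C7, a direct ring neighbour of C3, is an alkene carbon with a cyanomethyl group, a methylene that links the ring to the cyano group. In the product, C7 is the saturated ring carbon: it bears B6 and the cyanomethyl group and has no hydrogen, while C3 is an alkene carbon that bears its hydrogen. C3-C5 rises to a double bond and C2-C8 rises to a double bond, while C7-C2 drops to a single bond and C8-C5 drops to a single bond. On geometries from B3LYP-D3(BJ)/def2-SVP throughout: electronic energies in the gas phase, with barriers from the reactant at its lowest located minimum. From B3LYP-D3(BJ)/def2-SVP to ωB97M-V/def2-TZVP this step's barrier goes from 21.9 kcal/mol to 21.2 kcal/mol: by -0.7 kcal/mol. The median move among 92 steps of its class computed alike is -0.7 kcal/mol; eight of ten are found in the span from -2.2 kcal/mol to +0.2 kcal/mol: this step lies inside that span. The class's median move, -0.7 kcal/mol, is smaller than the allowance, so it is the allowance that counts; the class's median added to the barrier at B3LYP-D3(BJ)/def2-SVP estimates the barrier at ωB97M-V/def2-TZVP for a next step computed alike, 1.5 kcal/mol being the allowance: eight of ten or more of the steps counted came within the allowance. With no median added, this step's two barriers, 21.9 kcal/mol and 21.2 kcal/mol, are 0.7 kcal/mol apart; once the median is added the distance is 0.0 kcal/mol (the sum: 21.2 kcal/mol): within the allowance. The 92 steps counted include this step.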